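Look at what is drawn before you think about any energy. In `COC(=O)C[C:2]#[N+:9][S-:8]` you see a chain of three atoms: C2, N9 and S8. C2 carries a methylene, and that methylene carries the ester group. N9 has a formal plus charge and S8 a formal minus charge. Now look at the partner, `c1cc([CH:5]=[CH2:4])cs1`. This is a vinyl group on a thiophene ring: C5 bears the ring, and C4 is the bare methylene end.

So where is the fork? Both ends of the chain must bond to the two vinyl carbons, and you can pair them in two ways. One way is the substituted carbon at sulfur path, `COC(=O)C[C:2]#[N+:9][S-:8].c1cc([CH:5]=[CH2:4])cs1>>COC(=O)C[C:2]1=[N:9][S:8][C@@H:5](c2ccsc2)[CH2:4]1`. There C2-C4 forms and S8-C5 forms. The other way is the substituted carbon at carbon path, `COC(=O)C[C:2]#[N+:9][S-:8].c1cc([CH:5]=[CH2:4])cs1>>COC(=O)C[C:2]1=[N:9][S:8][CH2:4][C@H:5]1c1ccsc1`. There C2-C5 forms and S8-C4 forms. In each case C4-C5 drops to a single bond, and C2-N9 drops from a triple to a double bond. Each product, `COC(=O)C[C:2]1=[N:9][S:8][C@@H:5](c2ccsc2)[CH2:4]1` or `COC(=O)C[C:2]1=[N:9][S:8][CH2:4][C@H:5]1c1ccsc1`, has a five-membered ring, and you can tell the two apart by the atom that holds the thiophene ring: its neighbour in the ring is sulfur in one and C2 in the other.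

What would one expect from the structures alone? The forecaster reasoned that C2 was the more electrophilic end of its molecule. It reasoned that C2 would attack C4, the terminal carbon with the larger frontier coefficient. The forecaster expected charge or radical character to develop at C5, and it reasoned that the thienyl ring would stabilize that by conjugation. Sulfur should then close onto C5. The forecaster expected that the substituted carbon at sulfur path would have the lower barrier. The forecaster guessed a size for the gap as well.

Barriers are counted from the separated molecules; unless something else is named they are given in electronic energy, in the gas phase, at ωB97M-V/def2-TZVP//B3LYP-D3(BJ)/def2-SVP. The blind forecast that the substituted carbon at sulfur path would have the lower barrier does not hold: the barrier in electronic energy above the separated molecules at ωB97M-V/def2-TZVP//B3LYP-D3(BJ)/def2-SVP in the gas phase on the substituted carbon at sulfur path, 7.0 kcal/mol, is higher than that on the substituted carbon at carbon path, 4.4 kcal/mol. Now the size of the gap. The blind forecast of 2.5 kcal/mol for the gap by which the substituted carbon at sulfur path would lie below the other, both barriers taken in electronic energy above the separated molecules at ωB97M-V/def2-TZVP//B3LYP-D3(BJ)/def2-SVP in the gas phase, came out 5.1 kcal/mol too large.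

The substituted carbon at carbon path is favoured over the substituted carbon at sulfur path, of the paths computed, and the barrier in electronic energy above the separated molecules at ωB97M-V/def2-TZVP//B3LYP-D3(BJ)/def2-SVP in the gas phase of the substituted carbon at sulfur path lies 2.6 kcal/mol above that of the substituted carbon at carbon path. You should keep in mind that the levels tried split on this verdict, and some name the other path. The barrier in electronic energy above the separated molecules at B3LYP-D3(BJ)/def2-SVP in the gas phase on the substituted carbon at carbon path, -0.8 kcal/mol, and that on the substituted carbon at sulfur path, -0.2 kcal/mol, are about the same. And the products? The reaction energy in electronic energy between the separate, relaxed molecules of the two sides at ωB97M-V/def2-TZVP//B3LYP-D3(BJ)/def2-SVP in the gas phase on the substituted carbon at carbon path, -53.8 kcal/mol, and that on the substituted carbon at sulfur path, -54.2 kcal/mol, are about the same.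

Now turn to the saddle points themselves. The charges are IAO charges and the bond orders are of Wiberg's kind, in the IAO basis, at B3LYP-D3(BJ)/def2-SVP. The transition state is early in both paths. How far have the two forming bonds come? On average the two forming bonds stand at 30% of their change in bond order at the transition state of the substituted carbon at carbon path, and on average the two forming bonds stand at 25% of their change in bond order at the transition state of the substituted carbon at sulfur path. How evenly do the two bonds share that progress? The synchronicity at the transition state of the substituted carbon at sulfur path, 0.78, is smaller than that at the transition state of the substituted carbon at carbon path, 0.97. Looking closer at one of the pair, S8-C4 and C2-C5 are about equally far along at the transition state of the substituted carbon at carbon path.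

Next, the charges, starting with the carbon end of the chain. The charge on C2 at the transition state of the substituted carbon at carbon path, 0.13 e, is more positive than that at the transition state of the substituted carbon at sulfur path, 0.10 e. At the other end of the chain, the charge on S8 at the transition state of the substituted carbon at sulfur path, -0.02 e, is more negative than that at the transition state of the substituted carbon at carbon path, 0.03 e. Does the charge on S8 go along with the barrier here? In this pair the lower barrier in electronic energy above the separated molecules at ωB97M-V/def2-TZVP//B3LYP-D3(BJ)/def2-SVP in the gas phase goes with the more positive charge on S8 at the transition state.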